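The bonds to be made and broken in `C[C:5]#[C:2]C.COC(OC)[S:3][OH:4]>>COC(OC)[S@@:3](/[C:2](C)=[CH:5]/C)=[O:4]` are these: C5-H4 and C2-S3 form, O4-H4 breaks, and the C5-C2 triple bond becomes a double bond. The step drawn here, read from left to right, is a syn addition of a sulfenic acid to an alkyne over five centres, giving the vinyl sulfoxide. The alkyne `C[C:5]#[C:2]C` is a symmetrical chain of four carbons: C2 and C5 are its two alkyne carbons, each carries one methyl group, and neither carries a hydrogen. The sulfenic acid `COC(OC)[S:3][OH:4]` has a divalent sulfur, S3, with two neighbours: O4, which carries H4, and a carbon that bears two methoxy groups and one hydrogen. H4 is the sole hydrogen on a heteroatom in either reactant. In the product `C/[CH:5]=[C:2](\C)[S@@:3](=[O:4])C(OC)OC`, C2 bears its methyl group and S3, and C5 bears its methyl group and the former H4. S3, now three-coordinate, is drawn with a double bond to O4 and as a stereocentre. Geometries from B3LYP-D3(BJ)/def2-SVP; on them electronic energies in the gas phase, barriers from the separated molecules. 18.1 kcal/mol at M06-2X/def2-TZVP, 16.6 kcal/mol at ωB97M-V/def2-TZVP: this step's barrier moves by -1.5 kcal/mol between the two. The moves of 338 steps computed alike in its class have the median -0.6 kcal/mol; eight of ten are found in the span from -1.1 kcal/mol to -0.3 kcal/mol: this step lies under the lower end of that span. For a next step computed alike, put the ωB97M-V/def2-TZVP barrier at the M06-2X/def2-TZVP barrier plus the class's median, allowance 0.5 kcal/mol: no fewer than eight of ten counted steps lay within the allowance. This step's own barriers, 18.1 kcal/mol at M06-2X/def2-TZVP and 16.6 kcal/mol at ωB97M-V/def2-TZVP, differ by 1.5 kcal/mol; after the median is added the sum, 17.5 kcal/mol, stands 0.9 kcal/mol away, outside the allowance. This step belongs to the 338 steps counted.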